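`CC(C)c1cccc[n:2]1.[CH2:4]1[O:7][O:1]1`

Next to the reacting nitrogen N2 of the pyridine `CC(C)c1cccc[n:2]1`, one ring carbon bears an isopropyl group and the other ring carbon bears a hydrogen; N2 itself carries no substituent and no formal charge. The oxidant `[CH2:4]1[O:7][O:1]1` is a three-membered ring of one carbon and two oxygens: the methylene carbon C4 bears two hydrogens, and O1 and O7 are joined to each other and each to C4. The reaction as drawn is `CC(C)c1cccc[n:2]1.[CH2:4]1[O:7][O:1]1>>CC(C)c1cccc[n+:2]1[O-:7].[CH2:4]=[O:1]`. As drawn, from left to right, this step is an oxidation of a pyridine at nitrogen to its N-oxide by a dioxirane. O7 is the atom transferred between the two molecules. The bond N2-O7 forms, while O7-O1 and O7-C4 break, and these two breaks open the three-membered ring. O1-C4 rises to a double bond, giving formaldehyde, `C=O`. The new molecule `CC(C)c1cccc[n+:2]1[O-:7]` has O7 on N2, with a formal positive charge on N2 and a formal negative charge on O7.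

Electronic energies in the gas phase, barriers from the separated molecules; both levels on geometries from B3LYP-D3(BJ)/def2-SVP. This step's barrier is 7.3 kcal/mol at B3LYP-D3(BJ)/def2-SVP and 8.3 kcal/mol at B3LYP-D3(BJ)/def2-TZVP: it moves by +1.0 kcal/mol. The 33 steps of its class computed alike show +0.9 kcal/mol in the median for that change, eight of ten between +0.2 kcal/mol and +2.2 kcal/mol: this step lies inside that span. The class's median move, +0.9 kcal/mol, is smaller than the allowance, so it is the allowance that counts; the barrier at B3LYP-D3(BJ)/def2-TZVP of a next step computed alike is estimated by its barrier at B3LYP-D3(BJ)/def2-SVP with the class's median added, give or take 1.3 kcal/mol: it held in eight of ten or more of these steps. The bare distance between this step's two barriers is 1.0 kcal/mol; after the median is added the sum, 8.2 kcal/mol, stands 0.1 kcal/mol away, within the allowance. The 33 steps counted do not include this step.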